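`C[C:1]1=[C:7](C(F)(F)F)[C@H:11]2[O:10][C:3](=O)[C@:4]1(F)[CH:5]=[CH:9]2`

Today we look at one position, C7, and at the four groups tried on it: the trifluoromethyl group, the phenyl group, the bromo group and the methylthio group. Everything else in the molecule stays put across the series.

Here is the reaction, drawn for the trifluoromethyl member: `C[C:1]1=[C:7](C(F)(F)F)[C@H:11]2[O:10][C:3](=O)[C@:4]1(F)[CH:5]=[CH:9]2>>O=[C:3]=[O:10].C[c:1]1[c:4](F)[cH:5][cH:9][cH:11][c:7]1C(F)(F)F`. What do you have on the left? Walk around the carbon ring with me: C1, C7, C11, C9, C5, C4 and back to C1. That ring has six atoms, and a bridge of two atoms spans it. C3 carries the carbonyl oxygen and is bonded to C4, and O10 is bonded to C3 and to C11. C4 bears the fluorine, C1 bears the methyl group, and C1-C7 and C5-C9 are the double bonds of the ring.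

What happens across the arrow? Two bonds break, C4-C3 and C11-O10, and no new bond forms between atoms that were apart. The bridge leaves as carbon dioxide, with C3 and O10 in it, and O10-C3 gains double-bond character. The six ring atoms stay behind as a benzene ring that keeps the fluorine, the methyl group and the group on C7.

Now the other three reactants: `C[C:1]1=[C:7](c2ccccc2)[C@H:11]2[CH:9]=[CH:5][C@:4]1(F)[C:3](=O)[O:10]2` carries the phenyl group, `C[C:1]1=[C:7](Br)[C@@H:11]2[CH:9]=[CH:5][C@@:4]1(F)[C:3](=O)[O:10]2` the bromo group and `CS[C:7]1=[C:1](C)[C@@:4]2(F)[CH:5]=[CH:9][C@@H:11]1[O:10][C:3]2=O` the methylthio group. Check the last one with care. Its string starts at the sulfur, yet C7 is still the carbon that bears the varied group and C1 still bears the methyl group. All four members use the same numbers.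

Where does the change sit relative to the bonds that break? C7 is bonded to C1 and to C11, and C11 is the carbon that loses O10. The varied group therefore stands on the direct neighbour of C11. By way of C1, two bonds lead from C7 to C4. Neither C3 nor O10 carries anything that varies.

How do the members group? Look at the atom bonded to C7: it is carbon in the trifluoromethyl member and the phenyl member, bromine in the bromo member, and sulfur in the methylthio member.

That leaves three open questions for you. How high is the barrier in each member? Does the reaction energy change from member to member? And what does the transition state look like in each?

Start with the climb, and fix the convention: energies are given in electronic energy at ωB97M-V/def2-TZVP//B3LYP-D3(BJ)/def2-SVP in the gas phase, unless something else is named, and a barrier is counted from the reactant at its lowest located minimum. For the two members with carbon on C7, the barrier in electronic energy above the reactant at its lowest located minimum at ωB97M-V/def2-TZVP//B3LYP-D3(BJ)/def2-SVP in the gas phase for the trifluoromethyl member, 18.4 kcal/mol, and that for the phenyl member, 19.1 kcal/mol, are about the same. Turn to bromine and sulfur on C7: the barrier in electronic energy above the reactant at its lowest located minimum at ωB97M-V/def2-TZVP//B3LYP-D3(BJ)/def2-SVP in the gas phase for the bromo member, 18.9 kcal/mol, and that for the methylthio member, 19.5 kcal/mol, are about the same. How wide is the whole spread? The calculation finds a range of 1.1 kcal/mol between the lowest and the highest value of the barrier in electronic energy above the reactant at its lowest located minimum at ωB97M-V/def2-TZVP//B3LYP-D3(BJ)/def2-SVP in the gas phase in the series. Beside it stands a range of 0.8 kcal/mol between the lowest and the highest value of the barrier in electronic energy above the reactant at its lowest located minimum at B3LYP-D3(BJ)/def2-SVP in the gas phase in the series.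

Next, compare the two sides of the arrow, reactant on one side, carbon dioxide and the benzene ring on the other. What does each member give? In rising order of the reaction energy in electronic energy between the separate, relaxed molecules of the two sides at ωB97M-V/def2-TZVP//B3LYP-D3(BJ)/def2-SVP in the gas phase: the bromo member, -46.3 kcal/mol, and the trifluoromethyl member, -45.8 kcal/mol, about the same; the methylthio member, -44.4 kcal/mol, and the phenyl member, -43.7 kcal/mol, about the same.

Now step inside the transition state. To talk about how far a bond has come, you need a second convention: bond orders are Wiberg bond orders in the IAO basis, at B3LYP-D3(BJ)/def2-SVP. Where on the path does the saddle point stand? The transition state is early in all four members. How far have the two breaking bonds come? On average the two breaking bonds stand at 39% of their change in bond order at the transition state of the trifluoromethyl member, and on average the two breaking bonds stand at 38% of their change in bond order at the transition state of the phenyl member. Go on to the remaining pair: on average the two breaking bonds stand at 39% of their change in bond order at the transition state of the bromo member, and on average the two breaking bonds stand at 39% of their change in bond order at the transition state of the methylthio member.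

What do you see if you read the same two bonds as distances? The optimised structures have lengths of 1.78 Å for C4-C3 and 1.89 Å for C11-O10 at the transition state of the trifluoromethyl member, and lengths of 1.75 Å for C4-C3 and 1.92 Å for C11-O10 at the transition state of the phenyl member. With bromine and sulfur on C7 you find lengths of 1.77 Å for C4-C3 and 1.91 Å for C11-O10 at the transition state of the bromo member, and lengths of 1.76 Å for C4-C3 and 1.91 Å for C11-O10 at the transition state of the methylthio member.

How evenly do the two bonds change? Here you read a synchronicity of 0.79 at the transition state of the trifluoromethyl member and a synchronicity of 0.74 at the transition state of the phenyl member. Then come a synchronicity of 0.76 at the transition state of the bromo member and a synchronicity of 0.75 at the transition state of the methylthio member.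

One last question for each member: which of the two breaking bonds has come further? C11-O10 is further along than C4-C3 at the transition state of the trifluoromethyl member, and C11-O10 is further along than C4-C3 at the transition state of the phenyl member. At the transition state of the bromo member, C11-O10 is further along than C4-C3, and C11-O10 is further along than C4-C3 at the transition state of the methylthio member.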